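The forecaster thought at once of a shift of a carbon group to a neighbouring atom. I keep that thought aside and read the drawing myself. The reactant is `[H]/N=[C:6](CC(=O)O)\[C:1](=[N:4]\[H])[NH2:5]`. C6 is bonded to C1. C1 is double-bonded to N4 and carries the amino nitrogen N5. The product is `[H]/N=[C:6](/CC(=O)O)[NH:4][C-:1]=[NH2+:5]`. There C6 is bonded to N4. Between the two pictures C6-N4 forms. C1-C6 breaks. C1, N4 and C6 are the three reacting atoms, so the transition state holds a ring of three atoms. In the product C1 has only two neighbours, N4 and N5, and is drawn with a negative formal charge beside a positive N5.

Now the forecast. The forecaster reasoned that the migrating carbon would have to hold both partners with a single bonding orbital. It reasoned that this should be costly. The forecaster argued that the carbon losing the group would be left divalent, and it thought that this should add to the cost. The forecaster held that the two nitrogen neighbours of that carbon would soften the cost by donation. It thought that the imino nitrogen on the migrating carbon would help the bridging carbon too. The forecaster judged that the reactant should be the stabler side, and it expected a transition state shaped like the product. The breaking bond was expected to be strongly stretched. The forming bond was expected to stand somewhat closer to its final length.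

Next I ask what the geometry looks like. The saddle point shows 1.61 Å for C6-N4 and 1.65 Å for C1-C6 at the transition state. I want bond orders as well, and I fix their meaning: bond orders are Wiberg bond orders in the IAO basis and charges are IAO charges, at B3LYP-D3(BJ)/def2-SVP on the data set's geometries. The calculation gives C6-N4 with a bond order of 0.65 at the transition state and C1-C6 with a bond order of 0.64. The two nitrogen bonds of C1 come next, and the calculation gives C1-N5 with a bond order of 1.36 and C1-N4 with a bond order of 1.40. On how far each has come: C6-N4 stands at 60% of its change in bond order, and C1-C6 stands at 33% of its change in bond order. On the comparison of the two: C6-N4 is further along than C1-C6 at the transition state. For the pair as a whole, on average the two forming and breaking bonds stand at 47% of their change in bond order at the transition state. The charges in the ring, as the calculation gives them, are a charge of 0.11 e on C1, a charge of 0.27 e on C6 and a charge of -0.36 e on N4.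

Now I need energies, and a convention comes with them: what follows is electronic energy at B3LYP-D3/TZVP in the gas phase wherever nothing else is named, with each barrier counted from the reactant as the data set optimised it on its own. The energies are the RGD1 data set's own, at B3LYP-D3/TZVP; the set assigned the saddle point to this reaction with a trained classifier and reports no path followed from it at a DFT level; bond orders and charges are ours, at B3LYP-D3(BJ)/def2-SVP on the data set's geometries. For the climb the calculation gives a 64.5 kcal/mol barrier in electronic energy at B3LYP-D3/TZVP in the gas phase (above the reactant as the data set optimised it on its own). For the balance of the two sides it gives a reaction energy of 21.6 kcal/mol in electronic energy at B3LYP-D3/TZVP in the gas phase (between the molecules of the two sides, each as the data set optimised it on its own). For the way back it gives a reverse barrier of 42.9 kcal/mol in electronic energy at B3LYP-D3/TZVP in the gas phase (above the product as the data set optimised it on its own).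

I go through the guesses one at a time. On the height: the blind forecast of 58.0 kcal/mol for the barrier in electronic energy at B3LYP-D3/TZVP in the gas phase (above the reactant as the data set optimised it on its own) came out 6.5 kcal/mol too low. On the new bond: the blind forecast of 1.80 Å for C6-N4 at the transition state came out 0.19 Å too long. On the old bond: the forecast of 1.95 Å for C1-C6 came out 0.30 Å too long. On the look of the saddle point: the blind forecast that the transition state would be late does not hold: the saddle point is central.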